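Start with the bonds that have to be made and broken, labelled on the reaction as drawn: `[F:9][C:7][F:6].CC[C:5]#[C:2]C(=O)OC>>CC[C:5]1=[C:2](C(=O)OC)[C@:7]1([F:9])[F:6]`. As drawn, from left to right, this step is an addition of a singlet carbene to an alkyne (a cyclopropene forms).

What do you have on the left? `[F:9][C:7][F:6]` is a single carbon, C7, with two fluorine atoms on it, F9 and F6, and no other neighbour. You count two bonds at C7, and both go to fluorine. The second molecule, `CC[C:5]#[C:2]C(=O)OC`, is an open chain with one triple bond, C5-C2. What hangs on the ends of that triple bond? C5 carries an ethyl group, attached through its methylene end. C2 carries a methyl ester group, attached through the carbonyl carbon. Neither C5 nor C2 bears a hydrogen.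

Now, which bonds change? Two bonds form: C7-C5 and C7-C2. Both new bonds share one atom, C7, and they reach the two ends of the triple bond. C5-C2 drops to a double bond. Does anything break? You find no bond in the drawing that comes apart: every atom of both molecules is still there on the right. Nothing changes inside the ethyl group or the ester group either.

What is new on the right, then? `CC[C:5]1=[C:2](C(=O)OC)[C:7]1([F:9])[F:6]` has a three-membered ring of C7, C5 and C2, with the double bond C5-C2 inside the ring. C7 now bears four single bonds, two of them to fluorine, while C5 keeps the ethyl group and C2 the ester group.

Counted from the separated molecules: electronic energies, gas phase, geometries from B3LYP-D3(BJ)/def2-SVP throughout. +6.7 kcal/mol: by so much this step's barrier moves from B3LYP-D3(BJ)/def2-SVP, 3.0 kcal/mol, to ωB97M-V/def2-TZVP, 9.7 kcal/mol. Its class, 30 steps computed alike, has a median of +6.7 kcal/mol for that change, with eight of ten from +5.7 kcal/mol to +7.3 kcal/mol: this step lies inside that span. In eight of ten or more of these steps the class's median, added to the barrier at B3LYP-D3(BJ)/def2-SVP, gave the barrier at ωB97M-V/def2-TZVP to within 1.0 kcal/mol: on a next step of the class computed alike allow for that much. On this step itself 3.0 kcal/mol with the median added gives 9.7 kcal/mol, 0.0 kcal/mol from the 9.7 kcal/mol at ωB97M-V/def2-TZVP: within that allowance; taken as it is, the barrier at B3LYP-D3(BJ)/def2-SVP misses that at ωB97M-V/def2-TZVP by 6.7 kcal/mol; this step is one of the 30 steps counted.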